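The bonds that have to be made and broken stand labelled in `C[C:9](C)([CH2:1]C#N)[N+:2](C)(C)[O-:6]>>C[C:9](C)=[CH:1]C#N.C[N:2](C)[OH:6]`. The step drawn here, read from left to right, is a Cope elimination. H1-O6 forms, while H1-C1 and C9-N2 break. The single reactant, `C[C:9](C)([CH2:1]C#N)[N+:2](C)(C)[O-:6]`, is an amine oxide: N2 carries a formal positive charge, two methyl groups and C9, and O6, bonded to N2 alone, carries the formal negative charge. C9 is a quaternary carbon that bears two methyl groups besides N2 and C1. C1 is a methylene carbon that bears H1, another hydrogen and the cyano group. The chain of reacting atoms runs from H1 through C1, C9 and N2 to O6, the atom that takes up H1. Two molecules result. In `C[C:9](C)=[CH:1]C#N`, C1-C9 rises to a double bond, with C9 bearing two methyl groups and C1 bearing the cyano group and one hydrogen. In `C[N:2](C)[OH:6]`, a neutral hydroxylamine, N2 bears two methyl groups and O6, and O6 bears the former H1. Electronic energies in the gas phase, barriers from the reactant at its lowest located minimum; both levels on geometries from B3LYP-D3(BJ)/def2-SVP. This step's barrier reads 10.9 kcal/mol at B3LYP-D3(BJ)/def2-SVP and 13.4 kcal/mol at B3LYP-D3(BJ)/def2-TZVP, a move by +2.5 kcal/mol. The median move among 81 steps of its class computed alike is +2.8 kcal/mol; eight of ten are found in the span from +1.5 kcal/mol to +3.7 kcal/mol: this step lies inside that span. Take what B3LYP-D3(BJ)/def2-SVP gives for the barrier of a next step computed alike, add the class's median, and the result estimates the B3LYP-D3(BJ)/def2-TZVP barrier within an allowance of 1.3 kcal/mol: no fewer than eight of ten counted steps lay within the allowance. If nothing is added, this step's barrier at B3LYP-D3(BJ)/def2-SVP is 2.5 kcal/mol off the one at B3LYP-D3(BJ)/def2-TZVP; the sum with the median is 13.7 kcal/mol, 0.3 kcal/mol the distance left: within the allowance. This step does not belong to the 81 steps counted.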